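`C/[N:3]=[N+:7](\C)[N-:5]C1CC1.C1C[CH:9]=[CH:2]O1`

N3 and N7 each carry a methyl group, and N5, the other end of the three-nitrogen chain, carries a cyclopropyl group. The second molecule is a five-membered ring with one oxygen: C2 is bonded to the ring oxygen, C9 is bonded to a ring methylene, and a double bond joins C2 and C9. Drawn out, the step is `C/[N:3]=[N+:7](\C)[N-:5]C1CC1.C1C[CH:9]=[CH:2]O1>>C[N:3]1[N:7](C)[N:5](C2CC2)[C@@H:9]2CCO[C@H:2]12`. The step drawn here, read from left to right, is a 1,3-dipolar cycloaddition of an azimine to an alkene. Two bonds form, N3-C2 and N5-C9, and they close a new five-membered ring of N3, N7, N5, C9 and C2, which shares C2 and C9 with the old ring. N3-N7 drops to a single bond, and C2-C9 drops to a single bond.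

The forecaster reasoned that the azimine would be an electron-rich dipole and the ring alkene an electron-rich partner. It reasoned that this pairing would be a poor frontier-orbital match, and it expected the barrier to carry that mismatch. The forecaster argued that two new carbon-nitrogen sigma bonds would replace one carbon-carbon pi bond and one nitrogen-nitrogen pi bond. It expected the loss of the dipole's delocalization and the repulsion between lone pairs on neighbouring nitrogens to trim the energy released. The forecaster expected a downhill step all the same.

For the numbers here, barriers are counted from the separated molecules; unless something else is named they are given in electronic energy, in the gas phase, at ωB97M-V/def2-TZVP//B3LYP-D3(BJ)/def2-SVP. The calculation gives a barrier of 18.8 kcal/mol in electronic energy above the separated molecules at ωB97M-V/def2-TZVP//B3LYP-D3(BJ)/def2-SVP in the gas phase. As to that climb, the blind forecast of 20.0 kcal/mol for the barrier in electronic energy above the separated molecules at ωB97M-V/def2-TZVP//B3LYP-D3(BJ)/def2-SVP in the gas phase lies 1.2 kcal/mol over the calculated value and counts as a hit.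

Now the same saddle point in other kinds of energy. The first addition to the bare number yields a barrier of 20.1 kcal/mol in electronic energy with zero-point energy above the separated molecules at ωB97M-V/def2-TZVP//B3LYP-D3(BJ)/def2-SVP in the gas phase. Then comes a barrier of 19.4 kcal/mol in enthalpy above the separated molecules at ωB97M-V/def2-TZVP//B3LYP-D3(BJ)/def2-SVP in the gas phase. The move to free energy brings a barrier of 33.8 kcal/mol in free energy (harmonic, 1 atm) above the separated molecules at ωB97M-V/def2-TZVP//B3LYP-D3(BJ)/def2-SVP in the gas phase. A separate handling of the low modes yields a barrier of 33.9 kcal/mol in free energy (low modes after Grimme, 1 atm) above the separated molecules at ωB97M-V/def2-TZVP//B3LYP-D3(BJ)/def2-SVP in the gas phase. The standard state of a free energy for dissolved molecules fixes the concentration that every species is taken to have. At that standard the calculation has a barrier of 31.9 kcal/mol in free energy (harmonic, 1 M) above the separated molecules at ωB97M-V/def2-TZVP//B3LYP-D3(BJ)/def2-SVP in the gas phase. The low-mode version there is a barrier of 32.0 kcal/mol in free energy (low modes after Grimme, 1 M) above the separated molecules at ωB97M-V/def2-TZVP//B3LYP-D3(BJ)/def2-SVP in the gas phase.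

The method comes next. Keeping the structures of the saddle point and of the minima on both sides as B3LYP-D3(BJ)/def2-SVP gave them, the barrier in electronic energy above the separated molecules in the gas phase is 12.6 kcal/mol at B3LYP-D3(BJ)/def2-SVP, 22.9 kcal/mol at B3LYP/6-31G(d), 14.3 kcal/mol at M06-2X/6-31G(d), 16.9 kcal/mol at PBE0-D3(BJ)/def2-TZVP and 18.8 kcal/mol at ωB97M-V/def2-TZVP. Step by step, in electronic energy in the gas phase, the change from B3LYP-D3(BJ)/def2-SVP to B3LYP/6-31G(d)//B3LYP-D3(BJ)/def2-SVP raises the barrier, counted from the separated molecules, by 10.4 kcal/mol. Likewise, in electronic energy in the gas phase, the change from B3LYP-D3(BJ)/def2-SVP to M06-2X/6-31G(d)//B3LYP-D3(BJ)/def2-SVP raises the barrier, counted from the separated molecules, by 1.8 kcal/mol. In the same way, in electronic energy in the gas phase, the change from B3LYP-D3(BJ)/def2-SVP to PBE0-D3(BJ)/def2-TZVP//B3LYP-D3(BJ)/def2-SVP raises the barrier, counted from the separated molecules, by 4.4 kcal/mol.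

Solvent is the last of the comparisons, with two media and two models each. Going from the gas phase to a conductor-like polarizable continuum model of acetonitrile at B3LYP-D3(BJ)/def2-SVP, in electronic energy, raises the barrier, counted from the separated molecules, by 3.6 kcal/mol; going from the gas phase to the SMD (solvation model based on density) continuum model of acetonitrile at B3LYP-D3(BJ)/def2-SVP, in electronic energy, raises the barrier, counted from the separated molecules, by 3.4 kcal/mol. Going from the gas phase to a conductor-like polarizable continuum model of toluene at B3LYP-D3(BJ)/def2-SVP, in electronic energy, raises the barrier, counted from the separated molecules, by 2.0 kcal/mol; going from the gas phase to the SMD (solvation model based on density) continuum model of toluene at B3LYP-D3(BJ)/def2-SVP, in electronic energy, raises the barrier, counted from the separated molecules, by 1.6 kcal/mol.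

That leaves the far side of the saddle point. The step ends on a reaction energy in electronic energy between the minima at the two ends of the path at ωB97M-V/def2-TZVP//B3LYP-D3(BJ)/def2-SVP in the gas phase that comes to -31.1 kcal/mol. Beside it stands a reaction energy in electronic energy between the minima at the two ends of the path at B3LYP-D3(BJ)/def2-SVP in the gas phase that comes to -25.6 kcal/mol. Then comes a reaction energy in electronic energy between the separate, relaxed molecules of the two sides at ωB97M-V/def2-TZVP//B3LYP-D3(BJ)/def2-SVP in the gas phase that comes to -41.1 kcal/mol. The blind forecast of -30.0 kcal/mol for the reaction energy in electronic energy between the separate, relaxed molecules of the two sides at ωB97M-V/def2-TZVP//B3LYP-D3(BJ)/def2-SVP in the gas phase lies 11.1 kcal/mol over the calculated value.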